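How far does the barrier of this step move between two kinds of calculation, and what do I allow for on a next step of its class?

Start from the groups at the reacting atoms in the reaction as drawn: `C[C:4]#[N+:1][S-:8].CC(C)N(C)[C:9]#[N:3]>>CC(C)N(C)[c:9]1[s:8][n:1][c:4](C)[n:3]1`. A methyl group sits on C4, and C9 bears a nitrogen that carries one methyl group and one isopropyl group. The step drawn here, read from left to right, is a 1,3-dipolar cycloaddition of a nitrile sulfide to a nitrile.

Take the two molecules in turn. In `C[C:4]#[N+:1][S-:8]` the reacting part is a chain of three atoms, C4, N1 and S8. C4 is joined to N1 by a triple bond, N1 carries the formal positive charge, and S8, at the end of the chain, carries the formal negative charge. Its partner, `CC(C)N(C)[C:9]#[N:3]`, brings one triple bond, N3-C9. N3 stands at the open end and bears nothing else, while C9 holds the substituted nitrogen. Neither reacting carbon bears a hydrogen.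

Now match the ends of the chain to the ends of that triple bond. C4 meets N3, and C4-N3 forms. S8 meets C9, and S8-C9 forms. Two bonds form in all. Both triple bonds are affected too: with the product written in localised bonds, C4-N1 drops to a double bond, and N3-C9 drops to a double bond. The formal charges are gone from the product, which holds a new five-membered ring of C4, N1, S8, C9 and N3. In that ring C4 keeps its methyl group, C9 keeps its substituted nitrogen, and sulfur links N1 to C9.

Both barriers are electronic energies in the gas phase, counted from the separated molecules, on geometries from B3LYP-D3(BJ)/def2-SVP. From B3LYP/def2-SVP to B3LYP-D3(BJ)/def2-SVP this step's barrier goes from 9.3 kcal/mol to 3.0 kcal/mol: by -6.3 kcal/mol. That move has a median of -6.5 kcal/mol in its class (32 steps computed alike) and runs from -6.9 kcal/mol to -5.7 kcal/mol in eight of ten: this step lies inside that span. A next step of this class computed alike: its barrier at B3LYP/def2-SVP plus the class's median, give or take 0.8 kcal/mol, is what to expect at B3LYP-D3(BJ)/def2-SVP: it held in eight of ten or more of these steps. For this step too the sum came within the allowance: 2.8 kcal/mol, 0.2 kcal/mol from its barrier at B3LYP-D3(BJ)/def2-SVP; without the median added the miss is 6.3 kcal/mol; this step is one of the 32 steps counted.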